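Which bonds change when this sulfoxide meets this peracid, and how high is the barrier?

Take the reaction as drawn: `COc1ccccc1[S@@:7](C)=O.C[C:6](=[O:1])[O:4][OH:8]>>COc1ccccc1[S@@:7](C)(=O)=[O:8].C[C:6]([OH:1])=[O:4]`. S7 carries a methyl group, a doubly bonded oxygen and a benzene ring, and the ring has a methoxy group on the carbon next to the one joined to S7. In the partner, O8 carries H8 and is joined to O4, and O4 is joined to C6, which carries a methyl group and a doubly bonded O1. The step drawn here, read from left to right, is an oxidation of a sulfoxide to a sulfone by a peracid. The barrier is computed for the neutral sulfoxide and the neutral peracid in the gas phase, so it gives no rate, and this step alone does not show how a sulfoxide compares with its sulfide.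

Now let us go through the changes. Four bonds on the drawing form or break, two of each kind. S7-O8 forms, a new bond from the sulfur to the outer oxygen of the peroxy unit. O8-O4 breaks, the link between the two peroxide oxygens. O8-H8 breaks as well, and O8 keeps neither of its old partners. H8-O1 forms as the new bond to hydrogen. At the carbon, C6-O1 drops to a single bond and O4-C6 rises to a double bond. In the sulfone, S7 now bears two doubly bonded oxygens, with O8 as the new one. In the carboxylic acid, C6 now bears O4 as its doubly bonded oxygen and O1 as a hydroxyl oxygen carrying the former H8.

Electronic energies in the gas phase, barriers from the separated molecules; both levels on geometries from B3LYP-D3(BJ)/def2-SVP. The barrier of this step: 20.3 kcal/mol at M06-2X/def2-TZVP; 17.1 kcal/mol at ωB97M-V/def2-TZVP; the move, -3.2 kcal/mol. Of its class 44 steps are computed alike: for them that move has a median of -3.4 kcal/mol, and eight of ten lie between -3.8 kcal/mol and -3.1 kcal/mol: this step lies inside that span. For a next step computed alike expect the barrier at ωB97M-V/def2-TZVP within 0.4 kcal/mol of its barrier at M06-2X/def2-TZVP plus the class's median: in the class itself that held for eight of ten or more of the steps. Two distances for this step: 3.2 kcal/mol between its barriers at M06-2X/def2-TZVP and at ωB97M-V/def2-TZVP as they stand, 0.2 kcal/mol once the median is added (16.9 kcal/mol): the latter is within the allowance. This step is itself among the 44 steps counted.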